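`CO[C:5]1=[CH:6][CH:4]=[CH:3][CH2:7][S:9](=O)(=O)[CH2:8]1>>CO[C:5](/[CH:6]=[CH:4]\[CH:3]=[CH2:7])=[CH2:8].O=[S:9]=O`

`N#C[C:5]1=[CH:6][CH:4]=[CH:3][CH2:7][S:9](=O)(=O)[CH2:8]1>>N#C[C:5](/[CH:6]=[CH:4]\[CH:3]=[CH2:7])=[CH2:8].O=[S:9]=O`

One class holds both reactions shown: taken from left to right as drawn, either one is a cheletropic loss of sulfur dioxide from a 2,7-dihydrothiepine 1,1-dioxide to a hexa-1,3,5-triene whose middle double bond is cis along the chain.

The methoxy member and the cyano member share one frame. On the left-hand side of each stands a single molecule, a seven-membered ring that contains one sulfur atom carrying two oxygen atoms. On the right-hand side of each stand two molecules: sulfur dioxide and an open chain of six carbon atoms. In the ring, S9 is bonded to C7 and to C8. Both of these bonds, C7-S9 and C8-S9, break, and S9 stays with its two oxygen atoms in the sulfur dioxide. The chain runs from C8 through C5, C6, C4 and C3 to C7. Within it, C5-C8, C4-C6 and C7-C3 each rise to a double bond, while C6-C5 and C3-C4 each drop to a single bond.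

The one group that is changed is the substituent on C5: a methoxy group in the methoxy member, a cyano group in the cyano member. On both sides of each reaction it sits on C5, an atom with two bonds that change, and C5 is bonded to C8, one of the two carbon atoms that part from S9.

What is compared throughout is the reaction energy at B3LYP-D3(BJ)/def2-SVP in the gas phase; structures are not part of the comparison: reactants and products are those of B3LYP-D3(BJ)/def2-SVP, and so are the harmonic frequencies; both reaction energies are defined alike: the difference between the separate, relaxed molecules of the two sides, with the left-hand side subtracted; two reaction energies within 1.0 kcal/mol of each other are too close to call; otherwise the more negative one is named as the lower; in the free energies the temperature is 298.15 K and each molecule is an ideal gas at 1 atm; where one molecule becomes two, vibration is traded for the free motion of a further molecule, and the entropy so gained puts the reaction energy in free energy below the electronic one.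

The methoxy member's reaction energy in electronic energy amounts to 12.8 kcal/mol, the cyano member's to 11.7 kcal/mol; the two differ by 1.1 kcal/mol, with the cyano member the lower.

For the reaction energy in free energy the calculation returns -5.0 kcal/mol for the methoxy member and -6.0 kcal/mol for the cyano member; with a difference of 1.0 kcal/mol no lower member is named.

The difference, the cyano member's reaction energy less the methoxy member's, is what a formal exchange would cost or give: the cyano member's reaction forwards together with the methoxy member's backwards.

Between electronic energy and free energy the shifts in reaction energy are -17.8 kcal/mol for the methoxy member, -17.7 kcal/mol for the cyano member: the difference goes from -1.1 kcal/mol to -1.0 kcal/mol, a change of 0.1 kcal/mol.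

Within the class (128 counted pairs from 92 reactions), a pair's difference changes by a median of 0.3 kcal/mol, against 17.9 kcal/mol for a reaction energy alone, both as sizes; in eight pairs out of ten the change is 0.7 kcal/mol or less; for the 82 pairs that can be ranked in electronic energy, the ranking in free energy is the same in 75, reversed in none and too close to call in 7; this pair was itself counted.

Looking ahead to the next pair of this class, the difference in free energy can be put equal to the one in electronic energy, a rule that is off by 0.7 kcal/mol or less eight times out of ten; in 75 of the 82 ranked pairs the lower member stays the same; for a single reaction energy the median shift is 17.9 kcal/mol, two times the difference's 0.3 kcal/mol or more; whether the harmonic treatment is right in itself, these counts do not say.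

Carried over unchanged, this pair's difference would be off by 0.1 kcal/mol, within the 0.7 kcal/mol allowed; the cyano member lies lower in electronic energy, while in free energy no lower member can be named.

How often such an estimate holds was counted on some computed cases of the class; for further cases it may hold less often.

B3LYP-D3(BJ)/def2-SVP puts the electronic reaction energies too low: on the same geometries ωB97M-V/def2-TZVP gives +21.4 kcal/mol for the methoxy member and +19.5 kcal/mol for the cyano member. In free energy that makes +3.6 kcal/mol for the methoxy member, which is uphill, not downhill.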